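`FC(F)(F)[C:7]#[N+:1][S-:4].C/[CH:6]=[N:5]/C`

C7-N5 and S4-C6 are the two bonds that have to be made in `FC(F)(F)[C:7]#[N+:1][S-:4].C/[CH:6]=[N:5]/C>>C[C@H:6]1[S:4][N:1]=[C:7](C(F)(F)F)[N:5]1C`, and no bond is drawn as breaking. As drawn, from left to right, this step is a 1,3-dipolar cycloaddition of a nitrile sulfide to an imine. Partner A is `FC(F)(F)[C:7]#[N+:1][S-:4]`, which bears N1, S4 and C7, and partner B is `C/[CH:6]=[N:5]/C`, which bears N5 and C6. As drawn, C7-N1 goes from a triple to a double bond, and N5-C6 drops to a single bond. The trifluoromethyl group stands on C7, a methyl group and a hydrogen stand on C6, and a methyl group stands on N5. S4 ends up joined to the carbon that bears the methyl group, and N5 to the carbon that bears the trifluoromethyl group. The product is a five-membered ring.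

Nothing in the drawing tells whether C7-N5 and S4-C6 form at one pace or whether one runs on alone. That has to come from the calculation, and the place to look is the saddle point. The calculation locates it with a single imaginary frequency of 237i cm-1. What are the two distances there? The optimised structure has C7-N5 at 2.00 Å and S4-C6 at 3.40 Å at the transition state. At the other end of the path the ring has C7-N5 measuring 1.38 Å at the product end of the path and S4-C6 measuring 1.87 Å.

Distances alone leave open how much bonding exists at the saddle point, and a second measure is needed. The bond orders are of Wiberg's kind, in the IAO basis and the charges are IAO charges, at B3LYP-D3(BJ)/def2-SVP. The new bonds show a C7-N5 bond order of 0.32 at the transition state and an S4-C6 bond order of 0.07. The bonds drawn as multiple on the left show a C7-N1 bond order of 2.17 and an N5-C6 bond order of 1.80. What share of the whole change has each new bond made? C7-N5 has made 25% of its change in bond order, and S4-C6 has made 7% of its change in bond order. Which of them has come further? C7-N5 is further along than S4-C6 at the transition state. Which bond carries the motion across the saddle point? C7-N5 makes up 89% of the stretching of the two forming bonds in the imaginary mode. And where on the path does this structure lie? The two forming bonds have made 16% of their change in bond order on average at the transition state, and the saddle point is early.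

Which partner gives electrons on the way there? The frontier orbitals are one place to ask: the gap from the HOMO of partner A to the LUMO of partner B at B3LYP-D3(BJ)/def2-SVP, 7.0 eV, is larger than the gap from the HOMO of partner B to the LUMO of partner A at B3LYP-D3(BJ)/def2-SVP, 5.1 eV. The charges are the other: partner B has given up 0.22 e of charge at the transition state, and partner A has taken up 0.22 e of charge at the transition state.

Two questions remain: how high is the climb, and where does the step end? Barriers are counted from the complex of the two partners; unless something else is named they are given in free energy (low modes after Grimme, 1 atm), in the gas phase, at ωB97M-V/def2-TZVP//B3LYP-D3(BJ)/def2-SVP. The calculation gives a barrier in free energy (low modes after Grimme, 1 atm) above the complex of the two partners at ωB97M-V/def2-TZVP//B3LYP-D3(BJ)/def2-SVP in the gas phase that comes to 6.1 kcal/mol. The step closes, in the calculation, with a reaction energy in free energy (low modes after Grimme, 1 atm) between the minima at the two ends of the path at ωB97M-V/def2-TZVP//B3LYP-D3(BJ)/def2-SVP in the gas phase that comes to -43.4 kcal/mol.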